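Which bonds have to be made and broken in `C[N:7](C[CH:1]1C[O:6]1)[CH:4]=O>>C[N:7]1C[CH:1]1C[O:6][CH:4]=O`, and how far apart do the barriers of this step stand between two kinds of calculation? In this step a carbon-nitrogen bond forms, a carbon-oxygen bond forms, a carbon-nitrogen bond breaks and a carbon-oxygen bond breaks; the steps of its class, steps that start from one molecule, taken from two public data sets and computed anew, all share this pattern of bonds between the same elements. Of a structure only the changing bonds, and which of them have an atom in common, decide on membership; 10 non-hydrogen atoms is the largest member's size. In the same step C1-N7 and C4-O6 form, while C1-O6 and N7-C4 break. The reactant is a tertiary formamide whose nitrogen, N7, carries three groups: a methyl group, the formyl carbon C4, and a methylene group that links it to C1. C1 is a ring carbon of an epoxide, a three-membered ring of C1, O6 and one methylene carbon; beside its two ring partners, C1 bears a hydrogen and the methylene group from N7. C4 bears a hydrogen and a doubly bonded oxygen. At the saddle point the reacting atoms C1, N7, C4 and O6 form a ring of four atoms. New in the product is a three-membered ring of N7, C1 and the methylene carbon between them; N7 now bears the two carbons of that ring and the methyl group, and C1 bears a hydrogen and the methylene group from the former epoxide ring. O6 now joins that methylene group to C4 in a formate ester. Counted from the minimum at the reactant end of the path: electronic energies, gas phase, geometries from B3LYP-D3(BJ)/def2-SVP throughout. The barrier of this step: 73.2 kcal/mol at M06-2X/def2-TZVP; 70.0 kcal/mol at ωB97M-V/def2-TZVP; the move, -3.2 kcal/mol. In its class, 107 steps computed alike, the same change comes to -2.1 kcal/mol in the median and to between -3.6 kcal/mol and -0.8 kcal/mol in eight of ten: this step lies inside that span. What carries over to a next step computed alike is the barrier at M06-2X/def2-TZVP plus the class's median, with an allowance of 1.5 kcal/mol, as an estimate of the barrier at ωB97M-V/def2-TZVP: the sum lay that near in eight of ten or more of the steps counted. With nothing added this step's barriers at M06-2X/def2-TZVP and at ωB97M-V/def2-TZVP lie 3.2 kcal/mol apart; with the median added the sum reads 71.1 kcal/mol and misses by 1.1 kcal/mol: within the allowance. The 107 steps counted include this step.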